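What, exactly, is on the page? The step is drawn as `COC(=O)[C:2]1=[C:6](Cl)[O:9][C:4](=[O:10])[C:1]1=[O:5]>>COC(=O)[C:2]([C:6](Cl)=[O:9])=[C:1]=[O:5].[C-:4]#[O+:10]`. The reactant holds a five-membered ring. Its atoms are C1, C2, C6, O9 and C4. C2 carries the ester group and C6 carries the chlorine, and these two carbons share the ring double bond. C4 and C1 stand side by side as carbonyl carbons, C4 with O10 and C1 with O5. O9 is the ring oxygen, bonded to C6 on one side and to C4 on the other. As drawn, from left to right, this step is a loss of carbon monoxide from a furan-2,3-dione to an alpha-oxoketene.

Which bonds have to change? Two bonds break, O9-C4 and C4-C1, and C4 leaves with O10 as carbon monoxide. O9-C6 rises to a double bond, C1-C2 rises to a double bond, C4-O10 rises to a triple bond, and C2-C6 drops to a single bond. So the chlorine ends on a carbon that carries O9 as a carbonyl oxygen, and C1 ends as the central carbon of the ketene, between C2 and O5.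

What could be said before any calculation? From the structures alone, one would expect the electron pairs of the two breaking bonds to flow around the ring in a single reorganization. The forecaster concluded that the path would run through one transition state with no discrete intermediate. The forecaster reasoned that O9-C4 should go more easily, as a weak bond between the ring oxygen and a carbonyl carbon flanked by a second carbonyl. It argued that C4-C1 would hold on longer because breaking it would require the double bond between C1 and C2 to form. It thought that this would become favourable only once O9 had largely let go. The forecaster assumed that the chlorine and the ester group would lower the barrier somewhat by stabilizing the developing acyl chloride and ketene. It also guessed a figure for that barrier. It expected a transition state roughly midway between reactant and product.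

Which of these claims can be tested, and against what? The calculation has to settle the height of the climb, the place of its top and the order in which the two bonds go. On what scale are heights counted? Unless something else is named, an energy here is an electronic energy at B3LYP-D3(BJ)/def2-SVP in the gas phase, and a barrier is counted from the minimum at the reactant end of the path. And what do the words for bonds mean here? Charges are IAO charges and bond orders are Wiberg bond orders in the IAO basis.

Where along the path does the top lie? The transition state lies at 47% of the stretch of the path in which the bonds change. The things to look at there are the energy of the structure and the two bonds to C4, the pair that must break. At 47% of the stretch of the path in which the bonds change the electronic energy at B3LYP-D3(BJ)/def2-SVP in the gas phase is 20.8 kcal/mol above the minimum at the reactant end of the path, with O9-C4 at 2.10 Å (bond order 0.21), C4-C1 at 2.00 Å (0.41). On the position of the saddle point: the blind forecast that the transition state would be central does not hold: judged by how far the bond changes have come, the transition state is late.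

How high is this climb, counted as a barrier? The calculation arrives at a barrier of 20.8 kcal/mol in electronic energy above the minimum at the reactant end of the path at B3LYP-D3(BJ)/def2-SVP in the gas phase. Beside it stands a barrier of 21.1 kcal/mol in electronic energy above the minimum at the reactant end of the path at ωB97M-V/def2-TZVP//B3LYP-D3(BJ)/def2-SVP in the gas phase. The blind forecast of 29.0 kcal/mol for the barrier in electronic energy above the minimum at the reactant end of the path at B3LYP-D3(BJ)/def2-SVP in the gas phase came out 8.2 kcal/mol too high.

Now the sequence. Do O9-C4 and C4-C1 move as a pair, or one after the other? A clock for each bond is needed, and the place where its change reaches the midway mark can serve as one. O9-C4 reaches half of its change at 22% of the stretch of the path in which the bonds change. C4-C1 reaches half of its change at 45% of that stretch. O9-C4 is further along than C4-C1 at the transition state. Concerning the sequence, the blind forecast that O9-C4 would change before C4-C1 along the path holds: along the path O9-C4 changes before C4-C1. What of the shape of the path as a whole? The forecast that the path would run in one stage holds: along the path the bonds change in one stage.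

One place remains to inspect: the close of the stretch, where the question is what is left of the bonds to C4. At 98% of the stretch of the path in which the bonds change the electronic energy at B3LYP-D3(BJ)/def2-SVP in the gas phase is 13.9 kcal/mol above the minimum at the reactant end of the path, with O9-C4 at 2.49 Å (bond order 0.06), C4-C1 at 2.65 Å (0.05). At 98% of that stretch the path is not yet at its end: the energy there lies 8.2 kcal/mol above the minimum at the product end of the path. The step carries a reaction energy of 5.7 kcal/mol in electronic energy between the minima at the two ends of the path at B3LYP-D3(BJ)/def2-SVP in the gas phase.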